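The bonds to account for are read from the reaction as drawn, `[CH:8]#[N+:6][CH2-:3].COC(=O)C[C:5](C)=[CH2:4]>>COC(=O)C[C@:5]1(C)[CH2:3][N:6]=[CH:8][CH2:4]1`. Two bonds form. C8-C4 joins the methine end of the ylide to the terminal methylene of the alkene, and C3-C5 joins the methylene end of the ylide to the alkene carbon that carries the methyl group and the side chain with the ester group. C4-C5 drops to a single bond, and N6-C8 drops from a triple to a double bond. Every heavy atom of both molecules stays in the product. That product carries a five-membered ring with one nitrogen atom and a carbon-nitrogen double bond in it, and the quaternary ring carbon holds both the methyl group and the side chain.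

As drawn, from left to right, this step is a 1,3-dipolar cycloaddition of a nitrile ylide to an alkene.

What stands between the separated molecules and that ring? How high is the saddle point, what becomes of that number when the same structures are evaluated by other methods, and what energy separates the two ends of the path?

A barrier is a usable number only once its terms are stated. Unless something else is named, an energy here is an electronic energy at ωB97M-V/def2-TZVP on geometries from B3LYP-D3(BJ)/def2-SVP in the gas phase and a barrier is counted from the separated molecules.

For this saddle point the calculation finds a barrier of 9.7 kcal/mol in electronic energy above the separated molecules at ωB97M-V/def2-TZVP//B3LYP-D3(BJ)/def2-SVP in the gas phase. That figure is one of several that the same structure yields, since the optimised geometries can be kept while their energies are evaluated anew. Side by side, the barrier in electronic energy above the separated molecules in the gas phase, always with the saddle point and the minima on both sides as optimised at B3LYP-D3(BJ)/def2-SVP, comes to 6.7 kcal/mol at B3LYP-D3(BJ)/def2-SVP, 6.9 kcal/mol at M06-2X/6-31G(d), 9.8 kcal/mol at M06-2X/def2-TZVP, 10.9 kcal/mol at ωB97X-D/def2-TZVP and 9.7 kcal/mol at ωB97M-V/def2-TZVP.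

Three comparisons start from the method that supplied the geometries. Against that reference, from B3LYP-D3(BJ)/def2-SVP to M06-2X/6-31G(d)//B3LYP-D3(BJ)/def2-SVP the barrier, counted from the separated molecules, moves by 0.2 kcal/mol: the two values count as about the same; both barriers are in electronic energy in the gas phase. Likewise, from B3LYP-D3(BJ)/def2-SVP to M06-2X/def2-TZVP//B3LYP-D3(BJ)/def2-SVP the barrier, counted from the separated molecules, rises by 3.1 kcal/mol; both barriers are in electronic energy in the gas phase. In the same way, from B3LYP-D3(BJ)/def2-SVP to ωB97X-D/def2-TZVP//B3LYP-D3(BJ)/def2-SVP the barrier, counted from the separated molecules, rises by 4.2 kcal/mol; both barriers are in electronic energy in the gas phase. All of these values describe one and the same saddle point, with no atom moved between them.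

There remains the far side of that saddle point, the closed ring.

The step ends with a reaction energy of -71.7 kcal/mol in electronic energy between the minima at the two ends of the path at ωB97M-V/def2-TZVP//B3LYP-D3(BJ)/def2-SVP in the gas phase.

The calculation also reports a reaction energy of -64.6 kcal/mol in electronic energy between the minima at the two ends of the path at B3LYP-D3(BJ)/def2-SVP in the gas phase.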